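A: Seeing `[NH2:8][NH:3]C[CH:2]=[O:4]` on the left and `[H]/N=N/CCO` on the right, the forecaster thought of a double hydrogen transfer in a ring. It pictured the two hydrogens moving at once from the two nitrogens to the carbonyl group.

B: Let me read the bonds off the drawing. C2-H3 forms and O4-H8 forms. N3-H3 breaks and N8-H8 breaks. The reacting atoms close a ring of six at the transition state. What did the forecaster make of the climb?

A: The forecaster reasoned that the methylene link between the two reacting ends would force an awkward alignment. It reasoned further that two strong bonds from nitrogen to hydrogen would have to be broken with nothing to prepare them, so the barrier should be high. Against that, the forecaster argued that the polar carbonyl group should help, with one hydrogen expected to travel as a proton to oxygen and the other as a hydride to carbon.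

B: And the look of the saddle point?

A: The forecaster judged that the gain from aldehyde to alcohol and the cost from hydrazine to diazene should roughly cancel. It therefore expected a central transition state, with each hydrogen shared about evenly between its old and its new partner. The forecaster thought that the transfer to oxygen would run somewhat in front, so the new bond to oxygen should already be short. The bond from N3 to its hydrogen was expected to be stretched to a middling degree.

B: Then geometry to begin with. How long is the bond from nitrogen to the hydrogen that goes to carbon?

A: It starts with N3-H3 at 1.02 Å at the reactant end of the path, and the optimised saddle point has N3-H3 at 1.58 Å at the transition state. On that stretch, the forecast of 1.35 Å for N3-H3 is 0.23 Å shorter than the calculated value.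

B: Now the hydrogen on its way to oxygen.

A: The same structure shows O4-H8 at 1.62 Å. The forecast of 1.25 Å for O4-H8 is 0.37 Å shorter than the calculated value.

B: How do the four bonds share the change? We need a convention for that.

A: Here charges are IAO charges and bond orders are Wiberg bond orders in the IAO basis, at B3LYP-D3(BJ)/def2-SVP. By that count N3-H3 has covered 65% of the way to its product bond order at the transition state, and C2-H3 has covered 57% of the way to its product bond order. On the other side of the ring, N8-H8 has covered 21% of the way to its product bond order, and O4-H8 has covered 19% of the way to its product bond order. The forecast that the transfer to oxygen would run in front does not hold: the transfer to carbon leads.

B: And over all four?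

A: The calculation finds that on average the four forming and breaking bonds stand at 41% of their change in bond order. Concerning the place of the saddle point on the path, the blind forecast that the transition state would be central holds: the saddle point is central.

B: What moves in the imaginary mode?

A: The structure has a single imaginary frequency of 1208i cm-1. Within that mode, of the stretching of the four forming and breaking bonds in the imaginary mode, N3-H3 makes up 58%, and of the stretching of the four forming and breaking bonds in the imaginary mode, C2-H3 makes up 36%.

B: That leaves the height. From where is it counted?

A: For the energies, barriers are counted from the minimum at the reactant end of the path; unless something else is named they are given in electronic energy, in the gas phase, at ωB97M-V/def2-TZVP//B3LYP-D3(BJ)/def2-SVP. The step comes out with a barrier of 62.7 kcal/mol in electronic energy above the minimum at the reactant end of the path at ωB97M-V/def2-TZVP//B3LYP-D3(BJ)/def2-SVP in the gas phase. As to that height, the blind forecast of 45.0 kcal/mol for the barrier in electronic energy above the minimum at the reactant end of the path at ωB97M-V/def2-TZVP//B3LYP-D3(BJ)/def2-SVP in the gas phase lies 17.7 kcal/mol under the calculated value.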